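`O=[CH:9]CC(O)(O)[CH:2]=[O:6]`

The ring of four reacting atoms at the saddle point, C2, O6, H9 and C9, belongs to the reaction `O=[CH:9]CC(O)(O)[CH:2]=[O:6]>>O=[C:9]1CC(O)(O)[CH:2]1[OH:6]`. A class here gathers steps in which the same bonds change; in this step a carbon-carbon bond forms, a hydrogen-oxygen bond forms, a carbon-hydrogen bond breaks and a carbon-oxygen double bond becomes a single bond; its fellow members are steps that start from one molecule, from two public data sets, recomputed here. Of a structure only the changing bonds, and which of them have an atom in common, decide on membership; 10 non-hydrogen atoms is the largest member's size. The reactant is an open chain of four carbon atoms with an aldehyde group at each end. C9 is the carbon of one aldehyde group: it carries a doubly bonded oxygen, the hydrogen H9 and the methylene carbon of the chain. C2 is the carbon of the other aldehyde group: it carries O6 by a double bond, a hydrogen of its own, and the chain carbon that bears two hydroxyl groups. That hydroxyl-bearing carbon is bonded to the methylene carbon, which places two atoms between C2 and C9. In the one step, C9-H9 breaks and O6-H9 forms, which passes H9 from carbon to oxygen. C2-C9 forms between the two ends of the chain, and C2-O6 drops to a single bond. The product is a cyclobutanone: the new carbon-carbon bond closes a ring of four carbon atoms, in which C9 is the ketone carbon and C2 bears a hydroxyl group made up of O6 and the former H9. In this class one molecule passes through the saddle point; its barriers here are measured from the minimum at the reactant end of the path, at B3LYP-D3(BJ)/def2-SVP, gas phase, on that level's own geometries and harmonic frequencies. No vibration is ever at rest; what all of them keep at absolute zero is the zero-point energy, and its change enters the barrier. This step's barrier: 82.7 kcal/mol in electronic energy, 79.9 kcal/mol with zero-point energy; the correction is -2.8 kcal/mol. In the 96 steps counted for this class the median correction is -3.5 kcal/mol, four in five from -4.5 kcal/mol to -2.6 kcal/mol; this step's correction lies inside that range. An estimate for a further step of the class: its electronic barrier with 3.5 kcal/mol taken off, give or take 1.0 kcal/mol; at least four counted steps in five bear that out. Here: 79.2 kcal/mol with the median correction, 79.9 kcal/mol by the calculation: 0.7 kcal/mol apart, inside the margin.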